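Two carbonyl carbons sit in this drawing, one on each side of a nitrogen-oxygen link: `N[C:3](N[O:4][C:7](=O)O)=[O:5]>>N[C@@:3]1([O:5][C:7](=O)O)N[O:4]1`. This step is classed by the bonds that change in it: two carbon-oxygen bonds form, a carbon-oxygen bond breaks and a carbon-oxygen double bond becomes a single bond; the other members are steps that start from one molecule, taken from two public data sets and computed anew, that share this pattern. For the class it counts which bonds change and which of them share an atom, nothing else in the molecule; no member has more than 10 non-hydrogen atoms.

The reactant is an open chain with no ring. C3 is the carbon of a urea unit: it bears an amino group, a second nitrogen and O5, its carbonyl oxygen. That second nitrogen carries one hydrogen and is bonded to O4. O4 is bonded in turn to C7, a carbonyl carbon that also bears a hydroxyl group. Neither C3 nor C7 carries a hydrogen, and O4 and O5 carry none either. The reacting atoms are C3, O4, C7 and O5, and at the saddle point they form a ring of four atoms. C3-O4 forms and C7-O4 breaks; C7-O5 forms and C3-O5 drops to a single bond. The product holds a new three-membered ring made of C3, the second nitrogen and O4. C3 now bears the amino group and O5 as well as its two ring bonds, and it is drawn as a stereocentre. O5 now carries C7, with its carbonyl oxygen and hydroxyl group.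

The two barriers are taken from the minimum at the reactant end of the path; one level serves throughout, B3LYP-D3(BJ)/def2-SVP in the gas phase, for geometries and harmonic frequencies too; in this class one molecule passes through the saddle point. A barrier with zero-point energy is the electronic barrier plus the change in the energy that vibrations retain at absolute zero. This step's barrier is 58.5 kcal/mol in electronic energy and 57.4 kcal/mol with zero-point energy: a correction of -1.1 kcal/mol. 65 steps of the class are counted: their median correction is -1.8 kcal/mol, and four of five run from -3.2 kcal/mol to -1.1 kcal/mol; this step's correction lies at the upper end of that range. A margin of 1.4 kcal/mol around the electronic barrier less 1.8 kcal/mol took in at least four in five of these steps: keep it for a further step. Here: 56.7 kcal/mol with the median correction, 57.4 kcal/mol by the calculation: 0.7 kcal/mol apart, inside the margin.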